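In `Cc1cc(-c2cccc([N+](=O)[O-])c2)c[c:3]([N:4]=[N+:5]=[N-:2])[n:8]1>>Cc1cc(-c2cccc([N+](=O)[O-])c2)c[c:3]2[n:4][n:5][n:2][n:8]12`, one bond has to be made, N8-N2, and none has to be broken. N8 is the nitrogen of the six-membered ring, and N2 is the end atom of the azide chain that leaves C3 through N4 and N5. C3 and N8 are directly bonded, so N8-N2 closes a ring that runs through N4 and N5. The methyl group and the nitrophenyl group on the six-membered ring stand in the same places in both structures. The new ring has five members, four nitrogens and one carbon, and it shares a bond with the six-membered ring. The step drawn here, read from left to right, is an azide-tetrazole ring closure.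

How high is the saddle point between the two ends, from which zero is that height counted, how does the number depend on the method used for the energy, and where does the step end? Here the level is ωB97M-V/def2-TZVP//B3LYP-D3(BJ)/def2-SVP in the gas phase, energies are told in electronic energy and a barrier is measured from the reactant at its lowest located minimum, save where something else is named. The calculation places the saddle point at a barrier of 19.7 kcal/mol in electronic energy above the reactant at its lowest located minimum at ωB97M-V/def2-TZVP//B3LYP-D3(BJ)/def2-SVP in the gas phase.

A single molecule reacts here, so the first zero is that molecule itself. The path also has a minimum at its reactant end, and that minimum is a starting point of its own. Counted from there, the saddle point stands at a barrier of 19.7 kcal/mol in electronic energy above the minimum at the reactant end of the path at ωB97M-V/def2-TZVP//B3LYP-D3(BJ)/def2-SVP in the gas phase.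

The next question concerns the method. What do other levels give on the same structures? On the geometries optimised at B3LYP-D3(BJ)/def2-SVP, the saddle point's and those of the minima on both sides, the barrier in electronic energy above the reactant at its lowest located minimum in the gas phase comes to 19.9 kcal/mol at B3LYP-D3(BJ)/def2-SVP, 17.1 kcal/mol at B3LYP-D3(BJ)/6-31G(d), 23.1 kcal/mol at M06-2X/def2-TZVP, 19.5 kcal/mol at PBE0-D3(BJ)/def2-TZVP and 19.7 kcal/mol at ωB97M-V/def2-TZVP. Each of these levels can also be held against the level that supplied the geometries. Set against B3LYP-D3(BJ)/def2-SVP, B3LYP-D3(BJ)/6-31G(d)//B3LYP-D3(BJ)/def2-SVP lowers the barrier, counted from the reactant at its lowest located minimum, by 2.8 kcal/mol; both barriers are in electronic energy in the gas phase. The second comparison runs in the opposite direction. Set against B3LYP-D3(BJ)/def2-SVP, M06-2X/def2-TZVP//B3LYP-D3(BJ)/def2-SVP raises the barrier, counted from the reactant at its lowest located minimum, by 3.2 kcal/mol; both barriers are in electronic energy in the gas phase. A third pair remains. Set against B3LYP-D3(BJ)/def2-SVP, PBE0-D3(BJ)/def2-TZVP//B3LYP-D3(BJ)/def2-SVP moves the barrier, counted from the reactant at its lowest located minimum, by 0.4 kcal/mol: the two values count as about the same; both barriers are in electronic energy in the gas phase.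

Where does the step lead? The path ends at the closed ring. The step has a reaction energy that comes to -0.3 kcal/mol in electronic energy between the minima at the two ends of the path at B3LYP-D3(BJ)/def2-SVP in the gas phase. The closure shows a reaction energy that comes to -5.3 kcal/mol in electronic energy between the minima at the two ends of the path at ωB97M-V/def2-TZVP//B3LYP-D3(BJ)/def2-SVP in the gas phase.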